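Here are the reacting atoms and the groups on them, as drawn: `CN(C)C(=O)[C:9](/[CH:4]=[N:5]/C)=[N+:7]=[N-:6]>>CN(C)C(=O)[c:9]1[cH:4][n:5](C)[n:6][n:7]1`. The step drawn here, read from left to right, is a ring closure of an alpha-diazoimine to a 1,2,3-triazole. Reading the left side as a chemist at the bench reads any drawing, C9 carries the dimethylamide group through its carbonyl carbon. C4 carries a single hydrogen, and the imine nitrogen N5 carries a methyl group. The starting molecule is an open chain with a diazo group on C9. In that diazo group, N7 is the inner nitrogen with the formal plus charge, and N6 is the end nitrogen with the formal minus charge. The imine double bond runs between C4 and N5, and C4 is tied to C9 by a single bond. The product is a neutral molecule with one five-membered ring, made of three nitrogens and two carbons, and it has no formal charges. The one new bond is N5-N6, which joins the imine nitrogen to the end nitrogen of the diazo group and closes the chain on itself. No bond breaks in the drawing; what differs is the bond type between atoms that stay joined. With the ring written in alternating single and double bonds, C4-C9 rises to a double bond. N5-C4 drops to a single bond. The carbon-nitrogen bond of the diazo group is double on the left and single on the right. Each reaction energy is the difference between the reactant and the product, each at its lowest located minimum: what the product side has, less what the reactant side has; the geometries, the harmonic frequencies and the energies all come from one level, B3LYP-D3(BJ)/def2-SVP in the gas phase; throughout this class one molecule becomes another. This step has an electronic reaction energy of -23.4 kcal/mol; with zero-point energy it stands at -21.3 kcal/mol: a correction of +2.1 kcal/mol. Every vibration keeps some energy even at absolute zero, its zero-point energy; as many molecules leave as entered, and what changes is how stiff the vibrations are. Taking every class together, over 14,077 computed steps in which one molecule becomes another, none larger than 26 non-hydrogen atoms, the corrections centre on a median of 0.0 kcal/mol, with four in five between -0.9 kcal/mol and +1.8 kcal/mol; for any such step of a class not counted here the electronic reaction energy stands as the estimate; margin 1.8 kcal/mol. For the 92 steps counted in this class alone the correction has a median of +2.1 kcal/mol and spans +1.8 kcal/mol to +2.5 kcal/mol in four cases of five; this step's own correction lies inside that range. With the class known, add 2.1 kcal/mol to a further step's electronic reaction energy to get the one with zero-point energy, with a margin of 0.4 kcal/mol, that range's farthest reach from its median; both margins are on the correction between the two kinds of energy, neither on the level's own error. Worked on this step, the rule by the count of molecules keeps -23.4 kcal/mol; computed: -21.3 kcal/mol; 2.1 kcal/mol apart, outside the count's margin of 1.8 kcal/mol. The class's rule on this step: -23.4 kcal/mol plus 2.1 kcal/mol gives -21.3 kcal/mol, which is the computed value to the tenth; the nearer estimate is the class's.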